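`C[C@@:7]1(c2ncco2)[CH2:6][C:2](=O)[O:8]1`

Which bonds have to change? Two have to break: C6-C7 breaks and O8-C2 breaks. C6-C2 rises to a double bond, and C7-O8 rises to a double bond. Read the drawing of `C[C@@:7]1(c2ncco2)[CH2:6][C:2](=O)[O:8]1`: C2, C6, C7 and O8 make a four-membered ring, with a carbonyl oxygen on C2, and with a methyl group and a five-membered ring holding nitrogen and oxygen on C7. The ring comes apart into two molecules, `CC(=O)c1ncco1` and `C=C=O`.

What has to be known before anyone quotes a barrier for this step? The first thing is where the structures come from. The saddle point and the minima on both sides were optimised at B3LYP-D3(BJ)/def2-SVP, and every other level here is a single point on those geometries. How high is the barrier at each level? What separates the two sides? And how far does each level stand from the geometry's own?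

The level is B3LYP-D3(BJ)/def2-SVP in the gas phase and the energies are given in electronic energy, unless something else is named; a barrier is counted from the reactant at its lowest located minimum. What does it cost to reach the saddle point? The calculation finds a barrier in electronic energy above the reactant at its lowest located minimum at B3LYP-D3(BJ)/def2-SVP in the gas phase that comes to 48.7 kcal/mol. Change the basis set alone, and what is the number then? The single points give a barrier in electronic energy above the reactant at its lowest located minimum at B3LYP-D3(BJ)/def2-TZVP//B3LYP-D3(BJ)/def2-SVP in the gas phase that comes to 46.4 kcal/mol. A level with another name and another basis set comes next, with a barrier in electronic energy above the reactant at its lowest located minimum at B3LYP/6-31G(d)//B3LYP-D3(BJ)/def2-SVP in the gas phase that comes to 49.9 kcal/mol. Two levels remain to be asked. One of them brings a barrier in electronic energy above the reactant at its lowest located minimum at M06-2X/6-311+G(d,p)//B3LYP-D3(BJ)/def2-SVP in the gas phase that comes to 56.1 kcal/mol. The other brings a barrier in electronic energy above the reactant at its lowest located minimum at ωB97X-D/def2-SVP//B3LYP-D3(BJ)/def2-SVP in the gas phase that comes to 59.2 kcal/mol.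

A barrier leaves the two sides of the step unweighed. What lies between the reactant and the two parted molecules? The starting figure is a reaction energy in electronic energy between the separate, relaxed molecules of the two sides at B3LYP-D3(BJ)/def2-SVP in the gas phase that comes to 27.2 kcal/mol. With the basis set changed, there stands a reaction energy in electronic energy between the separate, relaxed molecules of the two sides at B3LYP-D3(BJ)/def2-TZVP//B3LYP-D3(BJ)/def2-SVP in the gas phase that comes to 21.0 kcal/mol. Next comes a reaction energy in electronic energy between the separate, relaxed molecules of the two sides at B3LYP/6-31G(d)//B3LYP-D3(BJ)/def2-SVP in the gas phase that comes to 23.6 kcal/mol. The two remaining levels bring a reaction energy in electronic energy between the separate, relaxed molecules of the two sides at M06-2X/6-311+G(d,p)//B3LYP-D3(BJ)/def2-SVP in the gas phase that comes to 27.3 kcal/mol. The last entry is a reaction energy in electronic energy between the separate, relaxed molecules of the two sides at ωB97X-D/def2-SVP//B3LYP-D3(BJ)/def2-SVP in the gas phase that comes to 32.8 kcal/mol.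

One question is still open: by how much, and in which direction, does each level part from the barrier at the geometry's own level? Take the basis set: set against B3LYP-D3(BJ)/def2-SVP, B3LYP-D3(BJ)/def2-TZVP//B3LYP-D3(BJ)/def2-SVP lowers the barrier, counted from the reactant at its lowest located minimum, by 2.3 kcal/mol, both in electronic energy in the gas phase. Next, set against B3LYP-D3(BJ)/def2-SVP, B3LYP/6-31G(d)//B3LYP-D3(BJ)/def2-SVP raises the barrier, counted from the reactant at its lowest located minimum, by 1.2 kcal/mol, both in electronic energy in the gas phase. Then, set against B3LYP-D3(BJ)/def2-SVP, M06-2X/6-311+G(d,p)//B3LYP-D3(BJ)/def2-SVP raises the barrier, counted from the reactant at its lowest located minimum, by 7.4 kcal/mol, both in electronic energy in the gas phase. Finally, set against B3LYP-D3(BJ)/def2-SVP, ωB97X-D/def2-SVP//B3LYP-D3(BJ)/def2-SVP raises the barrier, counted from the reactant at its lowest located minimum, by 10.5 kcal/mol, both in electronic energy in the gas phase.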